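Notes to self on the ketene acetal rearrangement. What the forecaster could see: the two drawn structures, the list of bonds that change, the level and the medium. What it could not see: any energy, length or bond order from the calculation.

The reactant is `C=C[C@H](OCC)OC(=C)OC`, with labels `CCO[C@@H:8]([CH:1]=[CH2:7])[O:5][C:3](OC)=[CH2:6]`, and the product is `CCO/[CH:8]=[CH:1]/[CH2:7][CH2:6][C:3](=[O:5])OC`. Reading the drawing: C8 carries an ethoxy group, the vinyl group made of C1 and C7, and O5. O5 is joined to C3, which carries a methoxy group and the methylene end C6. In the product the new bond C6-C7 forms and O5-C8 breaks. C3-O5 rises to a double bond and C8-C1 rises to a double bond. C6-C3 drops to a single bond and C1-C7 drops to a single bond. The reacting atoms C6, C3, O5, C8, C1 and C7 form a ring of six atoms at the transition state, in a chair shape.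

Now the forecast, shortened. The forecaster reasoned that turning the ketene acetal into an ester carbonyl should release a lot of energy. It reasoned that the methoxy group on C3 should make C6 electron rich and should support the growing carbonyl character. The ethoxy group on C8 was expected to matter even more. The forecaster thought that positive character would collect on C8 as the bond to O5 stretches, and that the lone pair of the ethoxy oxygen would spread it out. From both donors the forecaster inferred that the breaking bond should be noticeably stretched while the forming bond should still be long. The forecaster argued that such an energy release should put the transition state close to the reactant side. The barrier was expected to lie clearly below that of the unsubstituted parent system.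

On to the computed geometry. The saddle point has a single imaginary frequency of 341i cm-1, and the path runs in one stage. For the forming bond the optimised structure has a C6-C7 distance of 2.66 Å at the transition state. The forecast of 2.35 Å for C6-C7 came out 0.31 Å too short. For reference, the same pair of atoms ends at a C6-C7 distance of 1.54 Å at the product end of the path. The breaking bond starts from an O5-C8 distance of 1.44 Å at the reactant end of the path and the saddle point shows an O5-C8 distance of 1.89 Å at the transition state. On this second length, the forecast of 2.05 Å for O5-C8 came out 0.16 Å too long.

Next question: how far has each bond come? A convention to note here: bond orders are Wiberg bond orders in the IAO basis and charges are IAO charges, at B3LYP-D3(BJ)/def2-SVP. In those terms C6-C7 has made 18% of its change in bond order at the transition state, while O5-C8 has made 53% of its change in bond order. The four bonds that only change their order stand as follows: C3-O5 with a bond order of 1.30, C8-C1 with a bond order of 1.20 and C6-C3 with a bond order of 1.55, then C1-C7 with a bond order of 1.70. Averaged over the pair, the two forming and breaking bonds have made 35% of their change in bond order on average. As to where the saddle point sits on the path, the blind forecast that the transition state would be early holds: this is an early transition state.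

The motion along the imaginary mode is worth writing down too: of the stretching of the two forming and breaking bonds in the imaginary mode, O5-C8 makes up 66%.

Last, the energies. Convention for these: the level is ωB97M-V/def2-TZVP//B3LYP-D3(BJ)/def2-SVP in the gas phase and the energies are given in electronic energy, unless something else is named; a barrier is counted from the reactant at its lowest located minimum. The whole step comes with a -35.7 kcal/mol reaction energy in electronic energy between the separate, relaxed molecules of the two sides at ωB97M-V/def2-TZVP//B3LYP-D3(BJ)/def2-SVP in the gas phase. A check of the medium for my own later use: going from the gas phase to the SMD (solvation model based on density) continuum model of acetonitrile at B3LYP-D3(BJ)/def2-SVP, in electronic energy, moves the barrier, counted from the reactant at its lowest located minimum, by 0.9 kcal/mol, which counts as about the same. The climb from `C=C[C@H](OCC)OC(=C)OC` to the chair saddle point comes out as a barrier of 21.2 kcal/mol in electronic energy above the reactant at its lowest located minimum at ωB97M-V/def2-TZVP//B3LYP-D3(BJ)/def2-SVP in the gas phase. The blind forecast of 22.0 kcal/mol for the barrier in electronic energy above the reactant at its lowest located minimum at ωB97M-V/def2-TZVP//B3LYP-D3(BJ)/def2-SVP in the gas phase came out 0.8 kcal/mol too high, which counts as a hit.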